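The ring of atoms in which the bonds change has six members at the saddle point of `CO[C:6]1=[CH:9][CH:8]=[CH:2]C1.CC(=O)[C:4]#[CH:1]>>CO[C@:6]12C[C@H:2]([CH:8]=[CH:9]1)[CH:1]=[C:4]2C(C)=O`: C6, C9, C8 and C2 from one molecule, C4 and C1 from the other.

The first molecule, `CO[C:6]1=[CH:9][CH:8]=[CH:2]C1`, is a five-membered ring with a methoxy group on C6, the double bonds C6-C9 and C8-C2, and a methylene carbon between C2 and C6. The second, `[CH:1]#[C:4]C(C)=O`, is an alkyne with an acetyl group on C4 and a hydrogen on C1. Reading the drawing forward, two bonds form: C6-C4 and C2-C1. C9-C8 rises to a double bond. C6-C9 drops to a single bond, and C8-C2 drops to a single bond. The triple bond C4-C1 of the alkyne stands as a double bond in `CO[C@:6]12[CH:9]=[CH:8][C@H:2]([CH:1]=[C:4]1C(C)=O)C2`, where C4 keeps the acetyl group and the methylene carbon bridges C2 and C6. As drawn, from left to right, this step is a Diels-Alder reaction with an alkyne as the dienophile. Turning an acyl group about its bond to the alkyne carbon can give more than one saddle point, and only one of them is given here, so its barrier is not shown to be the lowest; in a check of twelve reactions of ester and ketone alkynes (b3lyp-d3bj with def2-svp, three starts each, one group turned) two or three were found, the next about as high as the lowest on ten.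

The saddle point and the minima on both sides were optimised at B3LYP-D3(BJ)/def2-SVP in the gas phase. Two further levels, B3LYP/def2-SVP and ωB97X-D/6-311+G(d,p), enter as single points on those geometries. How high is the barrier of this step at each of the three levels? What does each change of level do to that number? And what is the reaction energy at each of them? Unless something else is named, an energy here is an electronic energy at B3LYP-D3(BJ)/def2-SVP in the gas phase and a barrier is counted from the separated molecules.

The shifts come before the barriers, beginning with the dispersion term. At B3LYP-D3(BJ)/def2-SVP, in electronic energy, the D3(BJ) dispersion term lowers the barrier, counted from the separated molecules, by 9.6 kcal/mol. Next in line stands ωB97X-D/6-311+G(d,p), with its own basis set. Set against B3LYP-D3(BJ)/def2-SVP, ωB97X-D/6-311+G(d,p)//B3LYP-D3(BJ)/def2-SVP raises the barrier, counted from the separated molecules, by 6.6 kcal/mol; both barriers are in electronic energy in the gas phase. Now the barriers themselves, in the same order of levels. For this one saddle point, the barrier in electronic energy above the separated molecules in the gas phase, always with the saddle point and the minima on both sides as optimised at B3LYP-D3(BJ)/def2-SVP, comes to 4.5 kcal/mol at B3LYP-D3(BJ)/def2-SVP, 14.1 kcal/mol at B3LYP/def2-SVP and 11.1 kcal/mol at ωB97X-D/6-311+G(d,p).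

Now the reaction energies, which compare the two sides of the drawn equation. The step has a reaction energy of -35.7 kcal/mol at B3LYP-D3(BJ)/def2-SVP in the gas phase, in electronic energy, between the separate, relaxed molecules of the two sides. Next comes a reaction energy of -26.8 kcal/mol at B3LYP/def2-SVP//B3LYP-D3(BJ)/def2-SVP in the gas phase, in electronic energy, between the separate, relaxed molecules of the two sides. The third entry is a reaction energy of -35.6 kcal/mol at ωB97X-D/6-311+G(d,p)//B3LYP-D3(BJ)/def2-SVP in the gas phase, in electronic energy, between the separate, relaxed molecules of the two sides.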